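The ring of reacting atoms at the saddle point has five members, and to see which ones, the step has to be drawn: `c1csc([C:5]#[N+:3][O-:9])c1.CS[C:1](C)=[CH2:2]>>CS[C@@:1]1(C)[O:9][N:3]=[C:5](c2cccs2)[CH2:2]1`. That ring holds C5, N3 and O9 of the one molecule and C1 and C2 of the other.

What can be read off the structures before any calculation enters? C5 carries the thiophene ring, N3 carries the formal positive charge and O9 the formal negative one. C1 holds a methyl group and a methylthio group, and C2 is a methylene end. Which atoms meet? C5-C2 forms and O9-C1 forms, while C2-C1 drops to a single bond. The product has C1 joined to O9, C2, the methyl group and the sulfur of the methylthio group, and N3 stands double to C5. The step drawn here, read from left to right, is a 1,3-dipolar cycloaddition of a nitrile oxide to an alkene.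

The drawing settles the bonds. It settles no energy. Where do the structures of the path come from? The saddle point and the minima on both sides were optimised at B3LYP-D3(BJ)/def2-SVP, and each other level is a single point on those geometries. How high is the barrier? And how much of any answer belongs to the level at which it is taken? A convention has to stand before any number: unless something else is named, an energy here is an electronic energy at B3LYP-D3(BJ)/def2-SVP in the gas phase and a barrier is counted from the separated molecules.

What does a change of level do to this one saddle point? The opening check changes the basis set alone: going from B3LYP-D3(BJ)/def2-SVP to B3LYP-D3(BJ)/def2-TZVP//B3LYP-D3(BJ)/def2-SVP, in electronic energy in the gas phase, raises the barrier, counted from the separated molecules, by 2.7 kcal/mol. Both the functional and the basis set differ in the next check: going from B3LYP-D3(BJ)/def2-SVP to M06-2X/6-31G(d)//B3LYP-D3(BJ)/def2-SVP, in electronic energy in the gas phase, raises the barrier, counted from the separated molecules, by 4.0 kcal/mol. The remaining check again changes both: going from B3LYP-D3(BJ)/def2-SVP to ωB97X-D/6-311+G(d,p)//B3LYP-D3(BJ)/def2-SVP, in electronic energy in the gas phase, raises the barrier, counted from the separated molecules, by 5.5 kcal/mol.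

Those are differences, and a sceptic also wants the values themselves. How high is the barrier at each level? Level after level on the same structures (the saddle point and the minima on both sides, from B3LYP-D3(BJ)/def2-SVP), the barrier in electronic energy above the separated molecules in the gas phase reads 5.8 kcal/mol at B3LYP-D3(BJ)/def2-SVP, 8.5 kcal/mol at B3LYP-D3(BJ)/def2-TZVP, 9.8 kcal/mol at M06-2X/6-31G(d) and 11.3 kcal/mol at ωB97X-D/6-311+G(d,p).

What about the other end of the path, the whole step from reactants to product? The optimisation level assigns the step a reaction energy of -46.6 kcal/mol at B3LYP-D3(BJ)/def2-SVP in the gas phase, in electronic energy, between the separate, relaxed molecules of the two sides. With the basis set changed, the calculation has a reaction energy of -42.1 kcal/mol at B3LYP-D3(BJ)/def2-TZVP//B3LYP-D3(BJ)/def2-SVP in the gas phase, in electronic energy, between the separate, relaxed molecules of the two sides. The next level brings a reaction energy of -57.2 kcal/mol at M06-2X/6-31G(d)//B3LYP-D3(BJ)/def2-SVP in the gas phase, in electronic energy, between the separate, relaxed molecules of the two sides. The remaining level assigns the step a reaction energy of -50.9 kcal/mol at ωB97X-D/6-311+G(d,p)//B3LYP-D3(BJ)/def2-SVP in the gas phase, in electronic energy, between the separate, relaxed molecules of the two sides.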